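A forecaster's first thought on seeing these structures would go to the ester group. The step as drawn is `CCOC(=O)[C:8]#[N+:1][O-:7].COC[C:9]#[CH:3]>>CCOC(=O)[c:8]1[n:1][o:7][c:9](COC)[cH:3]1`. As drawn, from left to right, this step is a 1,3-dipolar cycloaddition of a nitrile oxide to an alkyne. Partner A is `CCOC(=O)[C:8]#[N+:1][O-:7]`, which bears N1, O7 and C8, and partner B is `[CH:3]#[C:9]COC`, which bears C3 and C9. In partner A the chain runs from C8 through N1 to O7, and the ester group stands on C8. In partner B a triple bond joins C3, which carries a hydrogen, to C9, which carries the methoxymethyl group. Two bonds form, C8-C3 and O7-C9, and the drawn product closes a five-membered ring of C8, N1, O7, C9 and C3.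

The forecaster reasoned that the ester group would lower the frontier orbitals of partner A and make C8 its electrophilic end, and it took O7 to be expected as the nucleophilic end. The methoxymethyl group was thought to be a mild donor, so the forecaster inferred that the terminal carbon C3 would be the nucleophilic alkyne carbon. The forecaster argued that this match would make C8-C3 the shorter of the two distances at the transition state, and that O7-C9 would lag. The forecaster reasoned that the linear dipole would have to bend and the alkyne would have to distort before bonding could begin. The ester group and the terminal alkyne were expected to speed the reaction somewhat, so the barrier should sit a bit below that of unactivated partners. The forecaster concluded that the transition state would be early, since both distances should remain remote from their single-bond values and the reactants should be only slightly bent. The strongly exothermic formation of the ring was expected to point the same way.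

Energies enter at this stage. What follows is electronic energy with zero-point energy at ωB97M-V/def2-TZVP on geometries from B3LYP-D3(BJ)/def2-SVP in the gas phase, with each barrier counted from the complex of the two partners, wherever nothing else is named. The frontier orbitals of the two partners offer two gaps. The gap from the HOMO of partner A to the LUMO of partner B at B3LYP-D3(BJ)/def2-SVP, 8.2 eV, is larger than the gap from the HOMO of partner B to the LUMO of partner A at B3LYP-D3(BJ)/def2-SVP, 5.5 eV. Reaching the saddle point costs each partner energy. The electronic distortion energy of partner B at B3LYP-D3(BJ)/def2-SVP in the gas phase, 3.6 kcal/mol, is smaller than that of partner A, 14.9 kcal/mol. Against this stands an electronic interaction energy of -12.8 kcal/mol between the two distorted partners at the transition state at B3LYP-D3(BJ)/def2-SVP in the gas phase. Next comes a 5.8 kcal/mol barrier at B3LYP-D3(BJ)/def2-SVP in the gas phase, in electronic energy, above the separated molecules. The barrier of the step comes out as a 14.2 kcal/mol barrier at ωB97M-V/def2-TZVP//B3LYP-D3(BJ)/def2-SVP in the gas phase, in electronic energy with zero-point energy, above the complex of the two partners. The blind forecast of 11.5 kcal/mol for the barrier in electronic energy with zero-point energy above the complex of the two partners at ωB97M-V/def2-TZVP//B3LYP-D3(BJ)/def2-SVP in the gas phase was 2.7 kcal/mol too low. For the whole step the calculation returns a reaction energy of -80.8 kcal/mol at ωB97M-V/def2-TZVP//B3LYP-D3(BJ)/def2-SVP in the gas phase, in electronic energy with zero-point energy, between the minima at the two ends of the path.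

The geometry of the saddle point is the next question. The optimised structure has C8-C3 at 2.19 Å at the transition state. The forecast of 2.22 Å for C8-C3 was 0.03 Å too long, which counts as a hit. The oxygen end of the ring shows O7-C9 at 2.49 Å. The forecast of 2.50 Å for O7-C9 was 0.01 Å too long, which counts as a hit. The finished ring has C8-C3 at 1.43 Å at the product end of the path and O7-C9 at 1.35 Å.

How far have the bonds come? Charges are IAO charges and bond orders are Wiberg bond orders in the IAO basis, at B3LYP-D3(BJ)/def2-SVP. The bond order of C8-C3 at the transition state, 0.26, is larger than that of O7-C9, 0.15. Inside the two partners the saddle point carries an N1-O7 bond order of 1.48 at the transition state, a C8-N1 bond order of 2.06 and a C3-C9 bond order of 2.63. The two forming bonds are described by a synchronicity of 0.76 at the transition state. Along the path the bonds change in one stage, and along the path C8-C3 changes before O7-C9. C8-C3 has covered 21% of the way to its product bond order at the transition state, and O7-C9 has covered 13% of the way to its product bond order. The two forming bonds have made 17% of their change in bond order on average. The blind forecast that the transition state would be early holds: the transition state is early.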